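Start with what sits on the reacting atoms. In `CO[B:1](OC)[CH2:9][C:8]#[CH:7]` boron B1 carries two methoxy groups and the methylene carbon C9, which is bonded to the alkyne carbon C8, and C8 is bonded in turn to the terminal alkyne carbon C7. In `CC(=O)OC[CH:3]=[O:4]` the carbonyl carbon C3 bears one hydrogen and stands next to a methylene group that holds an acetate ester. The whole change, as drawn, is `CO[B:1](OC)[CH2:9][C:8]#[CH:7].CC(=O)OC[CH:3]=[O:4]>>CO[B:1](OC)[O:4][C@H:3](COC(C)=O)[CH:7]=[C:8]=[CH2:9]`.

As drawn, from left to right, this step is a propargylboration of an aldehyde, in which the far end of the triple bond takes the carbonyl carbon over a ring of six.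

Which bonds have to change? Two bonds form, C7-C3 and B1-O4, and C9-B1 breaks. As drawn, C8-C9 rises to a double bond, C7-C8 drops from a triple to a double bond and O4-C3 drops to a single bond. The six ring atoms are B1, C9, C8, C7, C3 and O4.

What would one expect from these groups? The forecaster reasoned that the two methoxy groups would make boron a milder acid and raise the barrier somewhat. The acetoxymethyl group next to C3 should make the carbonyl more electrophilic and should lower the barrier slightly. The forecaster expected small charge separation at the transition state, and it reasoned from that to a figure for the barrier above the separated molecules. For the overall energy, the forecaster pictured a carbon-boron bond and the carbonyl pi bond traded for a boron-oxygen bond and a new carbon-carbon bond, with an alkyne becoming an allene of similar energy. The boron-oxygen bond should be much stronger than the boron-carbon bond it replaces, so the step should release energy.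

How high is the barrier? What follows is electronic energy at ωB97M-V/def2-TZVP on geometries from B3LYP-D3(BJ)/def2-SVP in the gas phase wherever nothing else is named, with each barrier counted from the separated molecules. For this saddle point the calculation finds a barrier in electronic energy above the separated molecules at ωB97M-V/def2-TZVP//B3LYP-D3(BJ)/def2-SVP in the gas phase that comes to 7.7 kcal/mol. The blind forecast of 14.0 kcal/mol for the barrier in electronic energy above the separated molecules at ωB97M-V/def2-TZVP//B3LYP-D3(BJ)/def2-SVP in the gas phase came out 6.3 kcal/mol too high.

What happens to that figure as the kind of energy is changed? The first stop is a barrier in electronic energy with zero-point energy above the separated molecules at ωB97M-V/def2-TZVP//B3LYP-D3(BJ)/def2-SVP in the gas phase that comes to 8.7 kcal/mol. The enthalpy of activation is the enthalpy of the saddle point minus that of the separated molecules, with the thermal energy of motion included at constant pressure. Here the calculation has a barrier in enthalpy above the separated molecules at ωB97M-V/def2-TZVP//B3LYP-D3(BJ)/def2-SVP in the gas phase that comes to 7.9 kcal/mol. Free energy brings a barrier in free energy (harmonic, 1 atm) above the separated molecules at ωB97M-V/def2-TZVP//B3LYP-D3(BJ)/def2-SVP in the gas phase that comes to 22.8 kcal/mol. The treatment of the low modes gives a barrier in free energy (low modes after Grimme, 1 atm) above the separated molecules at ωB97M-V/def2-TZVP//B3LYP-D3(BJ)/def2-SVP in the gas phase that comes to 23.5 kcal/mol. The standard state is the final choice, with a barrier in free energy (harmonic, 1 M) above the separated molecules at ωB97M-V/def2-TZVP//B3LYP-D3(BJ)/def2-SVP in the gas phase that comes to 20.9 kcal/mol beside a barrier in free energy (low modes after Grimme, 1 M) above the separated molecules at ωB97M-V/def2-TZVP//B3LYP-D3(BJ)/def2-SVP in the gas phase that comes to 21.6 kcal/mol.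

What do other levels give on the same structures? With the saddle point and the minima on both sides kept as optimised at B3LYP-D3(BJ)/def2-SVP, the barrier in electronic energy above the separated molecules in the gas phase comes to 2.1 kcal/mol at B3LYP-D3(BJ)/def2-SVP, 6.7 kcal/mol at M06-2X/6-311+G(d,p), 5.9 kcal/mol at ωB97X-D/def2-SVP, 10.7 kcal/mol at ωB97X-D/def2-TZVP and 7.7 kcal/mol at ωB97M-V/def2-TZVP. Taken one at a time, going from B3LYP-D3(BJ)/def2-SVP to M06-2X/6-311+G(d,p)//B3LYP-D3(BJ)/def2-SVP, in electronic energy in the gas phase, raises the barrier, counted from the separated molecules, by 4.6 kcal/mol. Next, going from B3LYP-D3(BJ)/def2-SVP to ωB97X-D/def2-SVP//B3LYP-D3(BJ)/def2-SVP, in electronic energy in the gas phase, raises the barrier, counted from the separated molecules, by 3.8 kcal/mol. Finally, going from B3LYP-D3(BJ)/def2-SVP to ωB97X-D/def2-TZVP//B3LYP-D3(BJ)/def2-SVP, in electronic energy in the gas phase, raises the barrier, counted from the separated molecules, by 8.6 kcal/mol.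

Where does the step lead? The path ends with a reaction energy of -36.3 kcal/mol in electronic energy between the minima at the two ends of the path at ωB97M-V/def2-TZVP//B3LYP-D3(BJ)/def2-SVP in the gas phase. The geometry's own level has a reaction energy of -39.1 kcal/mol in electronic energy between the minima at the two ends of the path at B3LYP-D3(BJ)/def2-SVP in the gas phase. The two sides show a reaction energy of -47.1 kcal/mol in electronic energy between the separate, relaxed molecules of the two sides at ωB97M-V/def2-TZVP//B3LYP-D3(BJ)/def2-SVP in the gas phase. The blind forecast of -30.0 kcal/mol for the reaction energy in electronic energy between the separate, relaxed molecules of the two sides at ωB97M-V/def2-TZVP//B3LYP-D3(BJ)/def2-SVP in the gas phase came out 17.1 kcal/mol too high.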